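The forecaster could see the two drawn structures, the labelled atoms and the bonds that change. It could see no energy, no distance and no geometry of the saddle point. The reactant is `C/[CH:5]=[C:7](/[C:1](O)=C/O)[NH2:4]`, the product `C[CH:5](/[C:1](O)=C/O)[C-:7]=[NH2+:4]`.

What do the drawings say by themselves? C1 carries the enediol fragment and is bonded to C7, which also bears the amino nitrogen N4. C5 and C7 share a double bond in the reactant. In the step C1-C7 breaks and C1-C5 forms. C1, C5 and C7 are the three atoms of the ring at the transition state. In the product C5 is saturated, C7-N4 has risen to a double bond, C7 is drawn with a negative formal charge, and N4 with a positive one.

How high would the barrier be? The forecaster reasoned that a divalent carbon at C7 would cost a great deal of energy. It thought that the amino group would help that carbon only in part. The forecaster argued that the enediol group on the migrating carbon could ease the bridged arrangement somewhat. It reasoned that the cost of reaching the product and the cost of the bridge would both go into the barrier.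

Where on the path would the saddle point lie? The forecaster concluded that a product lying high in energy should give a transition state that looks like the product. It pictured the new bond from C1 to C5 as already advanced, and it pictured the old bond from C1 to C7 as stretched.

Now the geometry. The old bond starts from a C1-C7 distance of 1.47 Å at the reactant end of the path, and the new one ends at a C1-C5 distance of 1.52 Å at the product end of the path. Between these ends the saddle point shows lengths of 1.75 Å for C1-C5 and 1.56 Å for C1-C7 at the transition state.

How far has each bond changed there? A word on terms: by bond order is meant the Wiberg bond order in the IAO basis, by charge the IAO charge, at B3LYP-D3(BJ)/def2-SVP. The calculation gives a C1-C5 bond order of 0.56 at the transition state and a C1-C7 bond order of 0.80. In terms of progress, C1-C5 has made 56% of its change in bond order, while C1-C7 has made 26% of its change in bond order. As for the sequence, along the path C1-C7 lags behind C1-C5, and along the path the bonds change in one stage.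

What happens at the carbon that C1 leaves? The calculation gives 0.09 e on C7 at the reactant end of the path and -0.16 e on C7 at the transition state.

Then the energies, with the convention stated once: what follows is electronic energy at ωB97M-V/def2-TZVP on geometries from B3LYP-D3(BJ)/def2-SVP in the gas phase wherever nothing else is named, with each barrier counted from the minimum at the reactant end of the path. The calculation gives a reaction energy of 32.6 kcal/mol in electronic energy between the minima at the two ends of the path at ωB97M-V/def2-TZVP//B3LYP-D3(BJ)/def2-SVP in the gas phase. For the climb it gives a barrier of 62.6 kcal/mol in electronic energy above the minimum at the reactant end of the path at ωB97M-V/def2-TZVP//B3LYP-D3(BJ)/def2-SVP in the gas phase.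

The verdicts come item by item. On the new bond: the blind forecast of 1.75 Å for C1-C5 at the transition state came out exactly right, which counts as a hit. On the old bond: the forecast of 2.05 Å for C1-C7 came out 0.49 Å too long. On the place of the saddle point along the path: the blind forecast that the transition state would be late does not hold: this is a central transition state. On the energy: the blind forecast of 75.0 kcal/mol for the barrier in electronic energy above the minimum at the reactant end of the path at ωB97M-V/def2-TZVP//B3LYP-D3(BJ)/def2-SVP in the gas phase came out 12.4 kcal/mol too high.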